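`C[Si](C)(C)[C:3]1=[C:7](Cl)[CH2:9][N:1]=[N:2][CH2:6]1`

What does exchanging one group on C3 do to the loss of molecular nitrogen from a six-membered ring? The two rings are `C[Si](C)(C)[C:3]1=[C:7](Cl)[CH2:9][N:1]=[N:2][CH2:6]1`, the trimethylsilyl member, and `CCC(=O)[C:3]1=[C:7](Cl)[CH2:9][N:1]=[N:2][CH2:6]1`, the propanoyl member. Read round the ring, each holds C3, C7, C9, N1, N2 and C6, with chlorine on C7 and a double bond between C3 and C7. The trimethylsilyl group joins C3 through silicon, the propanoyl group through its carbonyl carbon. The step, drawn for the trimethylsilyl member, is `C[Si](C)(C)[C:3]1=[C:7](Cl)[CH2:9][N:1]=[N:2][CH2:6]1>>C[Si](C)(C)[C:3]([C:7](Cl)=[CH2:9])=[CH2:6].[N:1]#[N:2]`, and the propanoyl member carries the same labels. C9-N1 and C6-N2 break, and N1 and N2 leave as one molecule, `N#N`. C9-C7 and C3-C6 each gain double-bond character, N1-N2 rises to a triple bond, and C7-C3 drops to a single bond. The organic product is a diene, `C=C(Cl)C(=C)[Si](C)(C)C` for the trimethylsilyl member and `C=C(Cl)C(=C)C(=O)CC` for the propanoyl member.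

The varied group therefore stands on an atom that keeps all its neighbours while two of its bonds change order. C6, which parts from N2, is bonded directly to C3. C9, which parts from N1, is reached from C3 only through C7. Does the exchange at C3 touch the barrier? If it does, what happens at the breaking bond beside the group, and what happens at the other one?

For the energies below, barriers are counted from the reactant at its lowest located minimum; unless something else is named they are given in electronic energy, in the gas phase, at ωB97M-V/def2-TZVP//B3LYP-D3(BJ)/def2-SVP. Going from the trimethylsilyl member to the propanoyl member raises the barrier in electronic energy above the reactant at its lowest located minimum at ωB97M-V/def2-TZVP//B3LYP-D3(BJ)/def2-SVP in the gas phase by 1.2 kcal/mol, from 13.7 kcal/mol to 14.9 kcal/mol.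

The two transition states can now be taken apart bond by bond. The bond orders are of Wiberg's kind, in the IAO basis and the charges are IAO charges, at B3LYP-D3(BJ)/def2-SVP. Start with the breaking bond beside the changed group: C6-N2 stands at 38% of its change in bond order at the transition state of the trimethylsilyl member, and C6-N2 stands at 33% of its change in bond order at the transition state of the propanoyl member. And the breaking bond at the other end of the departing nitrogen unit? The share of its change in bond order that C9-N1 has made at the transition state of the trimethylsilyl member, 42%, is smaller than that at the transition state of the propanoyl member, 49%. Held against each other, C9-N1 and C6-N2 are about equally far along at the transition state of the trimethylsilyl member.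

What of the nitrogen atom bonded to C6? The charge on N2 at the transition state of the trimethylsilyl member, -0.06 e, is more negative than that at the transition state of the propanoyl member, -0.02 e. Among the other reacting atoms, the two members are about the same in the charge on C9, the charge on C6 and the charge on N1, all at the transition state. As for the place of the saddle point on the path, the transition state is central in both members.

Where does the step end? The reaction energy in electronic energy between the separate, relaxed molecules of the two sides at ωB97M-V/def2-TZVP//B3LYP-D3(BJ)/def2-SVP in the gas phase for the trimethylsilyl member, -33.8 kcal/mol, and that for the propanoyl member, -34.5 kcal/mol, are about the same. Finally, the two barriers again, from the method that supplied the geometries: the barrier in electronic energy above the reactant at its lowest located minimum at B3LYP-D3(BJ)/def2-SVP in the gas phase for the trimethylsilyl member, 10.8 kcal/mol, is lower than that for the propanoyl member, 12.2 kcal/mol.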